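In `C=[C:9]([NH:8]C)[C:5](C)(C)[C:6]#N`, C9 carries a methylene end and the methylamino nitrogen N8, and its neighbour C5 is a quaternary carbon that holds two methyl groups and, through C6, the cyano group. N8 also bears one hydrogen, and as drawn that hydrogen stays on N8 in the product. The step as drawn is `C=[C:9]([NH:8]C)[C:5](C)(C)[C:6]#N>>C=[C:9]=[C:5](C)C.C[NH:8][C:6]#N`. A comparison of the two sides shows the cyano group leaving C5 and ending on N8, while N8 parts from C9. Read bond by bond, N8-C6 forms, C5-C6 breaks and N8-C9 breaks in the same step, and C5-C9 rises to a double bond. C9 then stands between two double bonds, one to its methylene end and one to C5, which keeps both methyl groups. The second product has a nitrogen that carries a methyl group, a hydrogen and the cyano group. At the saddle point the reacting atoms N8, C6, C5 and C9 form a ring of four atoms.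

How high does this saddle point lie, what reaction energy belongs to the step, and what do these numbers become from one level to the next? The saddle point and the minima on both sides were optimised at B3LYP-D3(BJ)/def2-SVP, and each further level named below is a single-point calculation on those optimised structures. The level is B3LYP-D3(BJ)/def2-SVP in the gas phase and the energies are given in electronic energy, unless something else is named; a barrier is counted from the minimum at the reactant end of the path. For this step the calculation gives a barrier of 89.0 kcal/mol in electronic energy above the minimum at the reactant end of the path at B3LYP-D3(BJ)/def2-SVP in the gas phase. Beside it stands a 33.2 kcal/mol reaction energy in electronic energy between the minima at the two ends of the path at B3LYP-D3(BJ)/def2-SVP in the gas phase.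

The first single point by name yields a barrier of 88.5 kcal/mol in electronic energy above the minimum at the reactant end of the path at B3LYP/def2-SVP//B3LYP-D3(BJ)/def2-SVP in the gas phase. The path's two ends are separated by a 30.3 kcal/mol reaction energy in electronic energy between the minima at the two ends of the path at B3LYP/def2-SVP//B3LYP-D3(BJ)/def2-SVP in the gas phase. What does the dispersion term do to the barrier? At B3LYP-D3(BJ)/def2-SVP, in electronic energy, the D3(BJ) dispersion term moves the barrier, counted from the minimum at the reactant end of the path, by 0.5 kcal/mol, which counts as about the same.

Two levels remain, and each is taken in turn on the same optimised structures. Next comes a barrier of 97.3 kcal/mol in electronic energy above the minimum at the reactant end of the path at M06-2X/def2-TZVP//B3LYP-D3(BJ)/def2-SVP in the gas phase. With it goes a 34.6 kcal/mol reaction energy in electronic energy between the minima at the two ends of the path at M06-2X/def2-TZVP//B3LYP-D3(BJ)/def2-SVP in the gas phase. Measured against the level of the geometries, going from B3LYP-D3(BJ)/def2-SVP to M06-2X/def2-TZVP//B3LYP-D3(BJ)/def2-SVP, in electronic energy in the gas phase, raises the barrier, counted from the minimum at the reactant end of the path, by 8.3 kcal/mol. The remaining single point brings a barrier of 96.4 kcal/mol in electronic energy above the minimum at the reactant end of the path at ωB97M-V/def2-TZVP//B3LYP-D3(BJ)/def2-SVP in the gas phase. Its counterpart for the whole step is a 35.7 kcal/mol reaction energy in electronic energy between the minima at the two ends of the path at ωB97M-V/def2-TZVP//B3LYP-D3(BJ)/def2-SVP in the gas phase. Measured in the same way, going from B3LYP-D3(BJ)/def2-SVP to ωB97M-V/def2-TZVP//B3LYP-D3(BJ)/def2-SVP, in electronic energy in the gas phase, raises the barrier, counted from the minimum at the reactant end of the path, by 7.4 kcal/mol.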